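Which bonds have to be made and broken, by atom label, in `CCC[C@H:1]([CH3:4])[N+:3](C)(C)[O-:9]>>CCC[CH:1]=[CH2:4].C[N:3](C)[OH:9]`, and what sits at the reacting atoms? As drawn, from left to right, this step is a Cope elimination.

H4-O9 has to form, H4-C4 and C1-N3 have to break, and C4-C1 rises to a double bond. The starting material is a single neutral molecule, a tertiary amine oxide, drawn with a formal positive charge on N3 and a formal negative charge on O9. N3 carries four substituents: O9, C1 and two methyl groups. C1 is a stereocentre as drawn, and its four substituents are N3, C4, a hydrogen and a propyl chain. C4 is a methyl carbon with three hydrogens, and H4 is the one of these that moves. The two methyl groups on N3 and the propyl chain on C1 carry none of the changing bonds. The reactant holds no ring, and its reacting atoms lie along an open chain: O9 is bonded to N3, N3 to C1, C1 to C4 and C4 to H4, four bonds in all.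

As drawn, the one molecule gives two. The hydrocarbon `[CH2:4]=[CH:1]CCC` is a terminal alkene of five carbons, and what is new in it is the double bond between C1 and C4: C1 now bears a hydrogen and the propyl chain, and C4 is a methylene end with two hydrogens. The other product, `C[N:3](C)[OH:9]`, is dimethylhydroxylamine, with H4-O9 as its new bond; N3 now bears three substituents and is neutral, like O9.

B3LYP-D3(BJ)/def2-SVP, gas phase, for energies, geometries and harmonic frequencies alike; in this class one molecule passes through the saddle point, and both barriers count from the reactant at its lowest located minimum. Vibrations keep half a quantum each even at absolute zero: the zero-point energy; its change on the way to the saddle point goes into the barrier. This reaction's barrier: 17.9 kcal/mol in electronic energy, 13.7 kcal/mol with zero-point energy; the correction is -4.2 kcal/mol. In the 63 reactions counted for this class the median correction is -4.3 kcal/mol, four in five from -4.8 kcal/mol to -3.5 kcal/mol. A margin of 0.8 kcal/mol around the electronic barrier less 4.3 kcal/mol took in at least four in five of these reactions: keep it for a further reaction. Here: 17.9 kcal/mol less 4.3 kcal/mol leaves 13.6 kcal/mol, against 13.7 kcal/mol computed: 0.1 kcal/mol apart, inside the margin. This step's electronic barrier is better taken from ωB97M-V/def2-TZVP, which on the same geometries gives 27.0 kcal/mol.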